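What does the step `CC[N+:1]([CH-:8][CH:2]=[CH2:4])=[CH2:9]>>CC[N:1]1[CH:8]=[CH:2][CH2:4][CH2:9]1` do to its bonds, and what correction and margin go with its reaction energy? The step drawn here, read from left to right, is a 1,5-electrocyclisation of a C-vinyl azomethine ylide.

C9 and C4, the two carbons that become bonded, are both methylene ends: each bears two hydrogens and no other group. Beside C9 stands N1, which carries the ethyl group and a formal positive charge and is joined to C9 by a double bond. Beside C4 stands C2, joined to C4 by a double bond. C8 bears one hydrogen and a formal negative charge, and a single bond joins it to C2. The reactant is an open chain, neutral overall, with its two formal charges on the neighbouring atoms N1 and C8. The product is a five-membered ring of one nitrogen and four carbons, with no formal charge on any atom. C9-C4 is the new bond, and it closes the ring. No bond is gone outright. N1-C9 drops to a single bond, C2-C4 drops to a single bond, and C8-C2 rises to a double bond.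

The geometries, the harmonic frequencies and the energies all come from one level, B3LYP-D3(BJ)/def2-SVP in the gas phase; the class is one in which one molecule becomes another; both reaction energies are taken between the reactant and the product, each at its lowest located minimum, the reactant side's energy being taken off the product side's; each species counts as an ideal gas at 1 atm, 298.15 K. In electronic energy the reaction energy is -35.8 kcal/mol, in free energy -33.1 kcal/mol: this step's correction comes to +2.7 kcal/mol. By itself the entropy term is +1.6 kcal/mol: no molecule is gained or lost, so little free motion is traded for vibration or back; the remaining +1.1 kcal/mol of the correction comes from zero-point energy and thermal enthalpy. Leaving the class aside and counting all 14,077 computed steps in which one molecule becomes another, none larger than 26 non-hydrogen atoms, 0.0 kcal/mol is the median correction, and from -1.7 kcal/mol to +2.8 kcal/mol lie four in five; a step of an unknown class can go by its electronic reaction energy alone, give or take 2.8 kcal/mol. Narrowed to this class (124 counted steps) the median correction is +2.7 kcal/mol and four in five fall between +2.1 kcal/mol and +3.2 kcal/mol; this step's own correction lies inside that range. With the class known, add 2.7 kcal/mol to a further step's electronic reaction energy to get the one in free energy, with a margin of 0.6 kcal/mol (how far that range reaches from its median); neither margin says how accurate a reaction energy is at this level: each measures the spread of the correction. Worked on this step, the rule by the count of molecules keeps -35.8 kcal/mol; computed: -33.1 kcal/mol; 2.7 kcal/mol apart, inside the count's margin of 2.8 kcal/mol. The class's rule on this step: -35.8 kcal/mol plus 2.7 kcal/mol gives -33.1 kcal/mol, which is the computed value to the tenth; of the two the class's rule lands nearer.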